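I start with the two molecules as drawn. The diene is `F[C:5]([CH:3]=[CH2:2])=[CH2:6]`. Fluorine sits on C5, an inner carbon of the diene. C2 and C6 are the methylene ends, and C3 carries only hydrogen. The partner is `C=CC(=O)[CH:1]=[CH2:4]`. Its reacting double bond is C4-C1, and C1 is attached to the carbonyl carbon, which bears a second vinyl group on its other side. C4 is a plain methylene end.

Now I pair the ends. C2-C4 forms. C6-C1 forms. That closes a ring, so the reacting atoms make a ring of six at the transition state, which here is exo with the diene s-cis. C2-C3 drops to a single bond. C5-C6 drops to a single bond. C4-C1 drops to a single bond. C3-C5 rises to a double bond. The product is `C=CC(=O)[C@@H:1]1[CH2:4][CH2:2][CH:3]=[C:5](F)[CH2:6]1`, with fluorine still on C5 and the ketone group on C1.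

How high is the saddle point? And how does the answer depend on what I call the barrier? I fix a convention before anything else: the level is ωB97M-V/def2-TZVP//B3LYP-D3(BJ)/def2-SVP in the gas phase and the energies are given in electronic energy, unless something else is named; a barrier is counted from the separated molecules.

With that set, the calculation gives a 16.7 kcal/mol barrier in electronic energy above the separated molecules at ωB97M-V/def2-TZVP//B3LYP-D3(BJ)/def2-SVP in the gas phase.

Now I walk through the kinds of energy, one at a time. With zero-point energy, going from electronic energy to electronic energy with zero-point energy at B3LYP-D3(BJ)/def2-SVP in the gas phase raises the barrier, counted from the separated molecules, by 1.7 kcal/mol. For the enthalpy, going from electronic energy to enthalpy at B3LYP-D3(BJ)/def2-SVP in the gas phase moves the barrier, counted from the separated molecules, by 0.9 kcal/mol, which counts as about the same. Free energy comes next, and the computed value is a 31.0 kcal/mol barrier in free energy (harmonic, 1 atm) above the separated molecules at ωB97M-V/def2-TZVP//B3LYP-D3(BJ)/def2-SVP in the gas phase. Changing the standard state, I get a 29.1 kcal/mol barrier in free energy (harmonic, 1 M) above the separated molecules at ωB97M-V/def2-TZVP//B3LYP-D3(BJ)/def2-SVP in the gas phase.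

Then the soft vibrations. In the treatment after Grimme, the entropy of each vibration is blended between a harmonic oscillator and a free rotor, leaning toward the rotor as the vibration gets softer, while zero-point energy and enthalpy stay harmonic. Here the saddle point stands at a 31.6 kcal/mol barrier in free energy (low modes after Grimme, 1 atm) above the separated molecules at ωB97M-V/def2-TZVP//B3LYP-D3(BJ)/def2-SVP in the gas phase. At the other standard state it is a 29.7 kcal/mol barrier in free energy (low modes after Grimme, 1 M) above the separated molecules at ωB97M-V/def2-TZVP//B3LYP-D3(BJ)/def2-SVP in the gas phase.

Last, I keep the geometries and change the level. Side by side, on the geometries optimised at B3LYP-D3(BJ)/def2-SVP, the saddle point's and those of the minima on both sides, the barrier in electronic energy above the separated molecules in the gas phase comes to 10.1 kcal/mol at B3LYP-D3(BJ)/def2-SVP, 18.0 kcal/mol at B3LYP/6-31G(d), 9.3 kcal/mol at B3LYP-D3(BJ)/6-31G(d), 15.3 kcal/mol at M06-2X/def2-TZVP and 16.7 kcal/mol at ωB97M-V/def2-TZVP. Against the geometry's own level, in electronic energy in the gas phase, the change from B3LYP-D3(BJ)/def2-SVP to B3LYP/6-31G(d)//B3LYP-D3(BJ)/def2-SVP raises the barrier, counted from the separated molecules, by 7.9 kcal/mol. Next, in electronic energy in the gas phase, the change from B3LYP-D3(BJ)/def2-SVP to B3LYP-D3(BJ)/6-31G(d)//B3LYP-D3(BJ)/def2-SVP moves the barrier, counted from the separated molecules, by 0.8 kcal/mol, which counts as about the same. Finally, in electronic energy in the gas phase, the change from B3LYP-D3(BJ)/def2-SVP to M06-2X/def2-TZVP//B3LYP-D3(BJ)/def2-SVP raises the barrier, counted from the separated molecules, by 5.2 kcal/mol.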